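`C[C@H]1[C@H](C(F)(F)F)[C@H:1]2[N:5]=[N:6][C@@H:7]1[CH:2]=[N:8]2`

What sits beside the bonds at stake? C1 carries N5 and N8 and is joined to the ring carbon that bears the trifluoromethyl group. C7 carries N6 and C2 and is joined to the ring carbon that bears the methyl group. Three bridges span C1 and C7: N5 and N6, doubly bonded to each other; C2 and N8, also doubly bonded; and the two substituted carbons. The step as drawn is `C[C@H]1[C@H](C(F)(F)F)[C@H:1]2[N:5]=[N:6][C@@H:7]1[CH:2]=[N:8]2>>C[C@H]1[C@H](C(F)(F)F)[CH:1]=[N:8][CH:2]=[CH:7]1.[N:6]#[N:5]`.

As drawn, from left to right, this step is a retro-Diels-Alder loss of dinitrogen from the bridged adduct of an azine and an alkene or allene.

Two bonds break, C7-N6 and N5-C1, and N5 and N6 leave as dinitrogen. C1-N8 rises to a double bond, C7-C2 rises to a double bond, and N8-C2 drops to a single bond.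

From these structures the forecaster reasoned that the release of triply bonded dinitrogen would make the step strongly favourable and that the transition state should therefore sit early. It reasoned that the cyclic array of electrons should favour a single stage. The forecaster expected N5-C1 to run ahead of C7-N6 because the new C1-N8 double bond should be stronger than the new C7-C2 double bond. The forecaster thought that the nearby trifluoromethyl group would also help loosen N5-C1. The forecaster judged that the framework and the partial conjugation at the transition state would set the height of the barrier.

None of this is worth taking on trust. Unless something else is named, barriers are counted from the minimum at the reactant end of the path and given in electronic energy, in the gas phase, at B3LYP-D3(BJ)/def2-SVP. The bond orders are of Wiberg's kind, in the IAO basis.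

How long are C7-N6 and N5-C1 at the first point to check? At 25% of the stretch of the path in which the bonds change, the electronic energy at B3LYP-D3(BJ)/def2-SVP in the gas phase is 7.7 kcal/mol above the minimum at the reactant end of the path, with C7-N6 at 1.84 Å (bond order 0.58), N5-C1 at 1.80 Å (0.59).

Where does the transition state lie? The transition state comes at 26% of the stretch of the path in which the bonds change.

And by the bond orders, how far have the two breaking bonds come? The blind forecast that the transition state would be early holds: early or late is judged here by the bond orders: on average the two breaking bonds have come 39% of their way at the transition state (early under 40%, late over 60%), which makes it early; the place on the way, in per cent of the stretch, is a second measure.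

How does C7-N6 stand against N5-C1 at that saddle point? C7-N6 and N5-C1 are about equally far along at the transition state.

And what of the sequence of these two bonds along the whole path? The blind forecast that N5-C1 would change before C7-N6 along the path does not hold: along the path C7-N6 and N5-C1 change together. C7-N6 reaches half of its change at 33% of the stretch of the path in which the bonds change, and N5-C1 reaches half of its change at 34% of that stretch.

Does any pause interrupt the change at C1 and C7? The blind forecast that the path would run in one stage holds: along the path the bonds change in one stage.

How high is the barrier, then? The calculation gives a barrier that comes to 11.0 kcal/mol in electronic energy above the minimum at the reactant end of the path at ωB97M-V/def2-TZVP//B3LYP-D3(BJ)/def2-SVP in the gas phase. The path itself has a barrier that comes to 7.6 kcal/mol in electronic energy above the minimum at the reactant end of the path at B3LYP-D3(BJ)/def2-SVP in the gas phase. The blind forecast of 27.0 kcal/mol for the barrier in electronic energy above the minimum at the reactant end of the path at B3LYP-D3(BJ)/def2-SVP in the gas phase came out 19.4 kcal/mol too high.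

How far from C1 and C7 do N5 and N6 stand once the bonds have almost gone? At 98% of the stretch of the path in which the bonds change, the electronic energy at B3LYP-D3(BJ)/def2-SVP in the gas phase is 20.3 kcal/mol below the minimum at the reactant end of the path, with C7-N6 at 2.58 Å (bond order 0.05), N5-C1 at 2.49 Å (0.05).

The point at 98% of that stretch is not the path's end: its energy stands 12.1 kcal/mol above the minimum at the product end of the path. The step has a -32.4 kcal/mol reaction energy in electronic energy between the minima at the two ends of the path at B3LYP-D3(BJ)/def2-SVP in the gas phase.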